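`C1=[N:3][C@@H:4]2[C@H](CO1)[CH2:8]2`

Which bonds among H4, C4, C8 and N3 have to be made and broken in `C1=[N:3][C@@H:4]2[C@H](CO1)[CH2:8]2>>C1=[N+:3]=[C-:4][C@@H]([CH3:8])CO1`, and how high is the barrier of the step? A carbon-hydrogen bond forms, a carbon-carbon bond breaks, a carbon-hydrogen bond breaks and a carbon-nitrogen single bond becomes a double bond: this pattern the step shares with the other members of its class, steps that start from one molecule, all from two public data sets, all recomputed at one level. In the steps of one class the same bonds change and the same ones share an atom; the members have at most 10 non-hydrogen atoms. C8-H4 forms, C4-H4 and C8-C4 break, and N3-C4 rises to a double bond. The reactant is a bicycle of seven non-hydrogen atoms. Its six-membered ring runs through N3, C4, a ring-fusion carbon, a methylene carbon, the ring oxygen and an imine carbon. A three-membered carbon ring shares the bond between C4 and the ring-fusion carbon, and its third member is the methylene carbon C8. N3 has a double bond to the imine carbon, which bears the ring oxygen and one hydrogen. C4 bears H4 and is joined to N3, C8 and the ring-fusion carbon. The break of C8-C4 opens the three-membered ring. New in the product is a methyl group, C8, on the former ring-fusion carbon, and two consecutive double bonds from the imine carbon through N3 to C4. N3 has a formal positive charge, and C4, now without hydrogen, a formal negative charge. At the transition state H4, C4 and C8 form a ring of three, and N3 lies outside it. The two barriers told here count from the minimum at the reactant end of the path; in this class one molecule passes through the saddle point; all at B3LYP-D3(BJ)/def2-SVP in the gas phase, the geometries and harmonic frequencies too. Zero-point energy is what a molecule's vibrations keep at absolute zero; a barrier takes in its change from starting point to saddle point. This step's barrier: 70.2 kcal/mol in electronic energy, 66.6 kcal/mol with zero-point energy; the correction is -3.6 kcal/mol. -5.0 kcal/mol is the median correction over 89 of the class's steps, and -5.6 kcal/mol to -4.2 kcal/mol holds four in five of them; the step told here lies over that range. On a further step of the class take 5.0 kcal/mol off the electronic barrier and keep a margin of 0.8 kcal/mol: that held in at least four of five counted steps. The rule's answer for this step is 65.2 kcal/mol, the calculated barrier 66.6 kcal/mol; they part by 1.4 kcal/mol: outside the margin.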